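The bonds at stake in `C=[C:4]1[O:3][C:1](=O)[C@:6]1(C)c1ccco1>>C=[C:4]=[O:3].C[C:6](c1ccco1)=[C:1]=O` are two, C6-C4 and C1-O3: both break, and no new bond forms between atoms that were apart. The starting molecule is a four-membered lactone whose ring runs C1, O3, C4, C6. C1 is the lactone carbonyl carbon, joined to the ring oxygen O3 and to C6. C4 stands on the other side of O3 and carries an exocyclic methylene group through a carbon-carbon double bond. C6 is a stereocentre with four carbon neighbours: C1, C4, a methyl group and a furan ring, attached through the furan carbon next to the furan oxygen. The ring is cut into two pieces with two ring atoms each: C4 with O3, and C6 with C1. Two ketenes come out of the cut. O3-C4 rises to a double bond, and C4 is the central carbon of the parent ketene. C6-C1 rises to a double bond, and C1 is the central carbon of the second ketene, with C6 as its substituted end.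

Of this reaction's class 54 reactions are computed by us and summarised on a card (the numbers of one class's reactions, counted together); each is, as drawn, a [2+2] cycloreversion of a 4-alkylidene beta-lactone to two ketenes; these reactions all start from a beta-lactone with no group at position 3 and an exocyclic double bond at position 4 whose outer carbon bears either one group or methyl and a second group, a 4-isopropylidene beta-lactone with one group at position 3, or a 4-methylene beta-lactone with methyl and a second group at position 3. The setting: electronic energy, ωB97M-V/def2-TZVP//B3LYP-D3(BJ)/def2-SVP, the gas phase; a barrier is measured from the minimum at the reactant end of the path. Eight of ten barriers of the card lie between 45.1 kcal/mol and 54.1 kcal/mol; the median is 49.7 kcal/mol. Tried on its own members, each left out in turn, the median of the others misses the calculated barrier by 2.6 kcal/mol on the mean; 52% of these estimates lie within two kcal/mol. Left out in its turn, this reaction is given 49.7 kcal/mol. Computed for this reaction itself, the barrier is 49.5 kcal/mol. Against the card's middle eight tenths this barrier lies inside the span. The estimate stands 0.2 kcal/mol too high, which is smaller than the 2.6 kcal/mol that the card errs by on the mean. At the saddle point, for C6-C4 eight of ten of the card's reactions have 1.61 Å to 1.77 Å, the card estimates 1.65 Å, and the calculation gives 1.77 Å; for C1-O3 eight of ten of the card's reactions have 2.32 Å to 2.46 Å, the card estimates 2.42 Å, and the calculation gives 2.32 Å.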